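`C[C-:7]([CH:3]=[CH2:9])[N+:6]#[C:4]c1ccc(C#N)cc1`

The one change: the group on C4. In one reaction C4 carries a 4-cyanophenyl group, in the other an acetoxymethyl group, and everything else in the two molecules is identical. Drawn out, with labels on the reacting atoms, the two reactions are `C[C-:7]([CH:3]=[CH2:9])[N+:6]#[C:4]c1ccc(C#N)cc1>>C[C:7]1=[CH:3][CH2:9][C:4](c2ccc(C#N)cc2)=[N:6]1` and `CC(=O)OC[C:4]#[N+:6][C-:7](C)[CH:3]=[CH2:9]>>CC(=O)OC[C:4]1=[N:6][C:7](C)=[CH:3][CH2:9]1`.

Reading the drawing: C4 starts triply bonded to N6, which bears the plus charge. The minus charge sits on C7, and C7 carries a methyl group and the vinyl unit made of C3 and C9. The new bond is C4-C9, from the methylene end C9 over to C4. C7-C3 rises to a double bond, C3-C9 drops to a single bond and C4-N6 drops to a double bond. The product has a five-membered ring.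

So the varied group is attached directly to an atom that gains a bond: it sits on one end of C4-C9 itself. In the 4-cyanophenyl member the atom bound to C4 is a ring carbon. In the acetoxymethyl member it is a methylene carbon that carries the oxygen of the acetate.

Open questions for these notes. What does swapping one group for the other do to the barrier? Where on the path does each saddle point stand? How long is C4-C9 at each transition state, and what charge do C4 and C9 carry there? Where does each step end?

The barrier comes with a convention to write down: unless something else is named, barriers are counted from the reactant at its lowest located minimum and given in electronic energy, in the gas phase, at ωB97M-V/def2-TZVP//B3LYP-D3(BJ)/def2-SVP. In the calculation, from the 4-cyanophenyl member to the acetoxymethyl member the barrier in electronic energy above the reactant at its lowest located minimum at ωB97M-V/def2-TZVP//B3LYP-D3(BJ)/def2-SVP in the gas phase goes up by 2.1 kcal/mol, from 9.1 kcal/mol to 11.2 kcal/mol.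

Now the transition state of each member. For the numbers on these structures, bond orders are Wiberg bond orders in the IAO basis and charges are IAO charges, at B3LYP-D3(BJ)/def2-SVP. On the position along the path, the optimised structures show that the transition state is early in both members.

Then C4-C9, the bond with the varied group on one end, and the two carbons it joins. The two members are about the same in the C4-C9 distance, the charge on C4 and the charge on C9, all at the transition state.

Next, the far end of the path, the ring product of each member. For these two products, the reaction energy in electronic energy between the reactant and the product, each at its lowest located minimum at ωB97M-V/def2-TZVP//B3LYP-D3(BJ)/def2-SVP in the gas phase for the 4-cyanophenyl member, -53.2 kcal/mol, is lower than that for the acetoxymethyl member, -47.8 kcal/mol.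

Going back to the barriers with the geometries' own energies, the barrier in electronic energy above the reactant at its lowest located minimum at B3LYP-D3(BJ)/def2-SVP in the gas phase for the acetoxymethyl member, 13.1 kcal/mol, is higher than that for the 4-cyanophenyl member, 11.6 kcal/mol.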